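`COC(=O)[N-:6]/[N+:7](C)=[N:8]/C.[CH:2]#[CH:3]>>COC(=O)[N:6]1[N:7](C)[N:8](C)[CH:2]=[CH:3]1`

`C/[N:8]=[N+:7](\C)[N-:6]C.[CH:2]#[CH:3]>>C[N:8]1[N:7](C)[N:6](C)[CH:3]=[CH:2]1`

As drawn, from left to right, either reaction is a 1,3-dipolar cycloaddition of an azimine to an alkyne.

In both reactions the alkyne partner is ethyne, whose C2 and C3 are joined by a triple bond and each carry one hydrogen, and the azimine is an open chain of three nitrogens, N8, N7 and N6. The central N7 carries a methyl group and a formal positive charge, N8 is the doubly bonded end and also carries a methyl group, and N6 is the singly bonded end with a formal negative charge. Two bonds form in each reaction: N8-C2 and N6-C3. No bond breaks as drawn. N8-N7 drops to a single bond, and C2-C3 drops to a double bond. The one group that is changed stands on N6, an atom that gains a bond in the reaction: the methoxycarbonyl member has a methoxycarbonyl group there, attached through its carbonyl carbon, and the methyl member has a methyl group. Each product is a neutral ring of five atoms, N6, N7, N8, C2 and C3, with a double bond between C2 and C3 and methyl groups on N7 and N8; N6 bears the methoxycarbonyl group in the one product and the methyl group in the other.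

A barrier means, for both members, the height above the separated molecules; two barriers that lie 1.0 kcal/mol or less apart count as too close to call; every barrier below is an electronic energy in the gas phase; the geometries come from B3LYP-D3(BJ)/def2-SVP for both levels.

At B3LYP/def2-SVP, the methoxycarbonyl member has a barrier of 13.3 kcal/mol and the methyl member one of 20.9 kcal/mol, a gap of 7.6 kcal/mol with the methoxycarbonyl member as the lower.

For the methoxycarbonyl member the barrier at B3LYP-D3(BJ)/def2-SVP is 6.7 kcal/mol, for the methyl member it is 14.6 kcal/mol; between the two lies a gap of 7.9 kcal/mol, the methoxycarbonyl member being the lower.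

The barriers move by -6.6 kcal/mol for the methoxycarbonyl member and by -6.3 kcal/mol for the methyl member between B3LYP/def2-SVP and B3LYP-D3(BJ)/def2-SVP; the methyl member's barrier less the methoxycarbonyl member's makes a gap of +7.6 kcal/mol before the change and of +7.9 kcal/mol after, a move of 0.3 kcal/mol.

For the 354 pairs counted in this class, which 297 reactions make up, a single barrier moves by a median of 8.6 kcal/mol, the gap of a pair by a median of 0.4 kcal/mol, signs left aside; eight of ten gaps stay within 0.8 kcal/mol; of the 214 pairs whose gap is called at B3LYP/def2-SVP, the order at B3LYP-D3(BJ)/def2-SVP is the same in 196, the reverse in 2 and too close to call in 16; this pair is among those counted.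

If a further pair of this class is in question, the gap at B3LYP/def2-SVP carries over to B3LYP-D3(BJ)/def2-SVP as it is, within 0.8 kcal/mol in eight cases of ten; against a gap's 0.4 kcal/mol, a barrier's own median move is 8.6 kcal/mol: twice as much or more; these numbers are on the change of level alone, not on how true either level is.

This pair's own move of the gap, 0.3 kcal/mol, lies within the 0.8 kcal/mol that covers eight cases of ten; and the order stands: the lower barrier is the methoxycarbonyl member's at B3LYP/def2-SVP and at B3LYP-D3(BJ)/def2-SVP.

How often such an estimate holds was counted on some computed cases of the class; for further cases it may hold less often.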